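How far apart do two kinds of calculation put the barrier of this step, and what can I carry over to a next step of the same class?

Start with the groups on the reacting atoms in `C[S@:6](=O)c1ccoc1.C[C:3](=[O:7])[O:4][OH:5]>>C[S@:6](=O)(c1ccoc1)=[O:5].C[C:3]([OH:7])=[O:4]`. S6 bears a methyl group, one oxygen and a furan ring, bound through a ring carbon that is not adjacent to the ring oxygen. In the other molecule, O5 bears H5 and is bound to O4, and O4 is bound to C3, which carries a methyl group and the doubly bound O7.

As drawn, from left to right, this step is an oxidation of a sulfoxide to a sulfone by a peracid.

The barrier is computed for the neutral sulfoxide and the neutral peracid in the gas phase, so it gives no rate, and this step alone does not show how a sulfoxide compares with its sulfide.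

Now the bonds. The new bond S6-O5 forms between the sulfur of the sulfoxide and the outer oxygen of the peroxy group. The O5-O4 bond breaks and the O5-H5 bond breaks, while the new bond H5-O7 forms. In the acid part, O4-C3 rises to a double bond and C3-O7 drops to a single bond. In the sulfone, S6 now bears two oxygens, O5 among them, and in acetic acid the former H5 sits on O7.

Both barriers are electronic energies in the gas phase, counted from the separated molecules, on geometries from B3LYP-D3(BJ)/def2-SVP.

9.0 kcal/mol at B3LYP/def2-SVP, 4.7 kcal/mol at B3LYP-D3(BJ)/def2-SVP: this step's barrier moves by -4.3 kcal/mol between the two.

Its class, 44 steps computed alike, has a median of -4.5 kcal/mol for that change, with eight of ten from -5.2 kcal/mol to -3.3 kcal/mol: this step lies inside that span.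

What carries over to a next step computed alike is the barrier at B3LYP/def2-SVP plus the class's median, with an allowance of 1.2 kcal/mol, as an estimate of the barrier at B3LYP-D3(BJ)/def2-SVP: of the steps counted, eight of ten or more bear that out.

With nothing added this step's barriers at B3LYP/def2-SVP and at B3LYP-D3(BJ)/def2-SVP lie 4.3 kcal/mol apart; with the median added the sum reads 4.5 kcal/mol and misses by 0.2 kcal/mol: within the allowance.

This step belongs to the 44 steps counted.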